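`C[NH:9][CH2:6][C:1](C)(C)[O:5]N`

The bonds of this step change in a ring of four reacting atoms at the saddle point: C1, O5, C6 and N9, in that order around it. The reaction as drawn is `C[NH:9][CH2:6][C:1](C)(C)[O:5]N>>C[NH:9][C:1](C)(C)[CH2:6][O:5]N`. What changes in this step is this: a carbon-nitrogen bond forms, a carbon-oxygen bond forms, a carbon-nitrogen bond breaks and a carbon-oxygen bond breaks; the class of this step holds steps that start from one molecule, taken from two public data sets and computed anew, that share one pattern of such changes with it. Membership goes by the changing bonds and by which of them share an atom, not by what else the molecule bears; the largest member has 9 non-hydrogen atoms.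

The starting material, `C[NH:9][CH2:6][C:1](C)(C)[O:5]N`, is a small neutral open chain, and its working part is two bonded carbons, C1 and C6. C6 is a methylene carbon, and its other heavy neighbour is N9. N9 is a secondary amine nitrogen: it bears one hydrogen and one methyl group. C1 carries no hydrogen at all; its four neighbours are C6, two methyl groups and O5. O5 stands between C1 and a terminal amino group, and that amino nitrogen has two hydrogens. Read across the arrow, two bonds break, C1-O5 and C6-N9, and two bonds form, C1-N9 and C6-O5. In the product, `C[NH:9][C:1](C)(C)[CH2:6][O:5]N`, C1 bears N9 in place of O5 beside its two methyl groups, and the methylene carbon C6 bears O5 in place of N9.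

One level throughout, B3LYP-D3(BJ)/def2-SVP, gas phase, geometries and harmonic frequencies included; in this class one molecule passes through the saddle point; each barrier is taken from the minimum at the reactant end of the path. Zero-point energy is what a molecule's vibrations keep at absolute zero; a barrier takes in its change from starting point to saddle point. For this step the calculation gives 81.0 kcal/mol in electronic energy and 77.4 kcal/mol with zero-point energy: its correction is -3.6 kcal/mol. Over 104 counted steps of the class: a median correction of -4.0 kcal/mol, -4.6 kcal/mol to -2.8 kcal/mol for four in five; this step's correction lies inside that range. For a further step of the class: its electronic barrier less 4.0 kcal/mol, margin 1.2 kcal/mol: enough in at least four of five counted steps. Here: 77.0 kcal/mol with the median correction, 77.4 kcal/mol by the calculation: 0.4 kcal/mol apart, inside the margin.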